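`COC(=O)[C@]1(SC)C[C@@H:7]2[CH:9]=[N:3][C@@:1]1(C)[N:5]=[N:6]2`

On C1 of the bicyclic reactant sits a methyl group, and the ring carbon next to C1 carries a methyl ester group and a methylthio group. C7 bears a hydrogen and a methylene group. The step as drawn is `COC(=O)[C@]1(SC)C[C@@H:7]2[CH:9]=[N:3][C@@:1]1(C)[N:5]=[N:6]2>>COC(=O)[C@]1(SC)C[CH:7]=[CH:9][N:3]=[C:1]1C.[N:6]#[N:5]`.

The step drawn here, read from left to right, is a retro-Diels-Alder loss of dinitrogen from the bicyclic adduct of an azine and an alkene.

How is the reactant built? C1 and C7 are the two bridgehead carbons, and three bridges of two atoms each connect them. One bridge is N5 on C1 and N6 on C7, joined by a double bond. Another is N3 on C1 and C9 on C7, also joined by a double bond. The third is the substituted carbon with the methylene group. Any two bridges and the two bridgehead carbons make a ring of six atoms.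

What stands on the product side? Two molecules: dinitrogen, made up of N5 and N6 with a triple bond between them, and a six-membered ring with N3 as its one nitrogen atom.

Which bonds change? C1-N5 breaks and N6-C7 breaks, and no new bond joins atoms that were apart in the reactant. C1-N3 rises to a double bond, C7-C9 rises to a double bond, and C9-N3 drops to a single bond. N5-N6 rises to a triple bond.

What becomes of the stereocentres at the reacting carbons? C1 and C7 are drawn as stereocentres in the reactant; in the ring product neither carries a stereo mark.

One set of geometries, optimised at B3LYP-D3(BJ)/def2-SVP, serves both levels; reaction energies are differences between the separate, relaxed molecules of the two sides; the energies are electronic, in the gas phase. This step's reaction energy reads -34.7 kcal/mol at B3LYP-D3(BJ)/def2-SVP and -37.5 kcal/mol at ωB97M-V/def2-TZVP; that is a shift of -2.8 kcal/mol. Within the class, over 538 counted steps, the median shift is -3.1 kcal/mol, with eight of ten between -3.6 kcal/mol and -2.4 kcal/mol; this step is among those counted and lies inside that span. For a further step in this class, its reaction energy at B3LYP-D3(BJ)/def2-SVP less 3.1 kcal/mol stands for the one at ωB97M-V/def2-TZVP; 0.7 kcal/mol is the margin (how far that span reaches from its median); it is the shift's spread that the margin measures: how near either level comes to the true value is another matter. Applied to this step, the rule turns -34.7 kcal/mol into -37.8 kcal/mol (less 3.1 kcal/mol); at ωB97M-V/def2-TZVP the calculation gives -37.5 kcal/mol; the two values lie 0.3 kcal/mol apart, inside the margin.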